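The drawing fixes what has to be made: `CC/[CH:8]=[CH:4]/[CH:1]=[CH2:2].C[C:5](C)=[CH:9][N+](=O)[O-]>>CC[C@@H:8]1[CH:4]=[CH:1][CH2:2][C@@H:9]([N+](=O)[O-])[C:5]1(C)C`. Two bonds form, C2-C9 and C8-C5. C9-C5, C4-C8 and C2-C1 each drop to a single bond, and C1-C4 rises to a double bond. The new ring holds C8, C4, C1, C2, C9 and C5, which makes six atoms, with the ethyl group on C8, the nitro group on C9 and two methyl groups on C5. As drawn, from left to right, this step is a Diels-Alder reaction. The saddle point between the two ends is the exo one, and its reacting atoms form a ring of six atoms.

A sceptic stops here, before any number. What exactly is being called the barrier? From which zero is it counted, in which kind of energy, with which method, in which surroundings? Does the figure stay put when one of these is changed, and by how much? A figure for a barrier is empty until its terms are named. Energies are given in electronic energy at ωB97M-V/def2-TZVP//B3LYP-D3(BJ)/def2-SVP in the gas phase and a barrier is counted from the separated molecules, unless something else is named.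

On those terms the calculation gives a 21.9 kcal/mol barrier above the separated molecules, in electronic energy at ωB97M-V/def2-TZVP//B3LYP-D3(BJ)/def2-SVP in the gas phase. The next thing to know is what each further term does to it. Adding the zero-point term brings a 23.9 kcal/mol barrier above the separated molecules, in electronic energy with zero-point energy at ωB97M-V/def2-TZVP//B3LYP-D3(BJ)/def2-SVP in the gas phase. Next stands a 23.0 kcal/mol barrier above the separated molecules, in enthalpy at ωB97M-V/def2-TZVP//B3LYP-D3(BJ)/def2-SVP in the gas phase.

Then comes the quantity that many readers mean by the word barrier. The free energy of activation is the difference in free energy between the saddle point and the starting molecules. The saddle point now stands at a 38.0 kcal/mol barrier above the separated molecules, in free energy (harmonic, 1 atm) at ωB97M-V/def2-TZVP//B3LYP-D3(BJ)/def2-SVP in the gas phase. What does the treatment of the low modes do? It leads to a 38.4 kcal/mol barrier above the separated molecules, in free energy (low modes after Grimme, 1 atm) at ωB97M-V/def2-TZVP//B3LYP-D3(BJ)/def2-SVP in the gas phase. The standard state remains to be asked about. Changing it gives a 36.1 kcal/mol barrier above the separated molecules, in free energy (harmonic, 1 M) at ωB97M-V/def2-TZVP//B3LYP-D3(BJ)/def2-SVP in the gas phase. With the low modes treated as well, the calculation arrives at a 36.5 kcal/mol barrier above the separated molecules, in free energy (low modes after Grimme, 1 M) at ωB97M-V/def2-TZVP//B3LYP-D3(BJ)/def2-SVP in the gas phase.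

Keep the structures and change only the method: what then? With the saddle point and the minima on both sides kept as optimised at B3LYP-D3(BJ)/def2-SVP, the barrier in electronic energy above the separated molecules in the gas phase comes to 15.6 kcal/mol at B3LYP-D3(BJ)/def2-SVP, 18.5 kcal/mol at M06-2X/6-311+G(d,p), 19.5 kcal/mol at ωB97X-D/def2-SVP and 21.9 kcal/mol at ωB97M-V/def2-TZVP. What does each shift amount to against the method that made the geometries? With B3LYP-D3(BJ)/def2-SVP as the reference, M06-2X/6-311+G(d,p)//B3LYP-D3(BJ)/def2-SVP gives a barrier, counted from the separated molecules, that is 2.9 kcal/mol higher, in electronic energy in the gas phase. With B3LYP-D3(BJ)/def2-SVP as the reference, ωB97X-D/def2-SVP//B3LYP-D3(BJ)/def2-SVP gives a barrier, counted from the separated molecules, that is 3.9 kcal/mol higher, in electronic energy in the gas phase.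

The surroundings come last: what does a continuum around the molecules do to the barrier? Going from the gas phase to a conductor-like polarizable continuum model of acetonitrile at B3LYP-D3(BJ)/def2-SVP, in electronic energy, raises the barrier, counted from the separated molecules, by 1.6 kcal/mol, and going from the gas phase to the SMD (solvation model based on density) continuum model of acetonitrile at B3LYP-D3(BJ)/def2-SVP, in electronic energy, raises the barrier, counted from the separated molecules, by 2.1 kcal/mol. Another solvent, treated in the same two ways, comes next. Going from the gas phase to a conductor-like polarizable continuum model of toluene at B3LYP-D3(BJ)/def2-SVP, in electronic energy, moves the barrier, counted from the separated molecules, by 0.9 kcal/mol: the two values count as about the same. Going from the gas phase to the SMD (solvation model based on density) continuum model of toluene at B3LYP-D3(BJ)/def2-SVP, in electronic energy, raises the barrier, counted from the separated molecules, by 1.9 kcal/mol.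

One question is left: where does the step lead? The geometry's own method finds a reaction energy that comes to -36.6 kcal/mol between the minima at the two ends of the path, in electronic energy at B3LYP-D3(BJ)/def2-SVP in the gas phase. The path closes on a reaction energy that comes to -41.4 kcal/mol between the minima at the two ends of the path, in electronic energy at ωB97M-V/def2-TZVP//B3LYP-D3(BJ)/def2-SVP in the gas phase.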